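The drawn ring of `C[c:5]1[n:2][n:7][cH:6][n:4][n:8]1` has six atoms, four of them nitrogen. C5 carries a methyl group and C6 carries a hydrogen. In `C/[CH:10]=[CH:3]/SC`, the alkene carbon C3 carries a methylthio group and its neighbour C10 carries a methyl group.

Which bonds change? C5-C3 is a new bond, and C6-C10 is a new bond, so two bonds form and a bicyclic adduct results. C3-C10 drops to a single bond. N2-N7 rises to a double bond. N8-N4 rises to a double bond.

What would one expect from these groups? The forecaster reasoned that the sulfur on C3 should ease the cycloaddition. It reasoned that the extra methyl groups should push back somewhat. The forecaster judged that trading two pi bonds for two carbon-carbon sigma bonds should release energy. It expected the bicyclic adduct and the forfeited stabilisation of the ring to give part of that back.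

How high is the climb? For everything that comes now, energies are given in electronic energy at ωB97M-V/def2-TZVP//B3LYP-D3(BJ)/def2-SVP in the gas phase, unless something else is named, and a barrier is counted from the separated molecules. The calculation gives a barrier in electronic energy above the separated molecules at ωB97M-V/def2-TZVP//B3LYP-D3(BJ)/def2-SVP in the gas phase that comes to 15.4 kcal/mol. As for the climb to this saddle point, the blind forecast of 18.0 kcal/mol for the barrier in electronic energy above the separated molecules at ωB97M-V/def2-TZVP//B3LYP-D3(BJ)/def2-SVP in the gas phase lies 2.6 kcal/mol over the calculated value.

How do the two ends of the step compare? The adduct and the reactants stand apart by a -23.7 kcal/mol reaction energy in electronic energy between the separate, relaxed molecules of the two sides at ωB97M-V/def2-TZVP//B3LYP-D3(BJ)/def2-SVP in the gas phase. The blind forecast of -29.0 kcal/mol for the reaction energy in electronic energy between the separate, relaxed molecules of the two sides at ωB97M-V/def2-TZVP//B3LYP-D3(BJ)/def2-SVP in the gas phase lies 5.3 kcal/mol under the calculated value.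

What does the same saddle point look like in other kinds of energy? The opening correction is zero-point energy, which brings a barrier in electronic energy with zero-point energy above the separated molecules at ωB97M-V/def2-TZVP//B3LYP-D3(BJ)/def2-SVP in the gas phase that comes to 17.4 kcal/mol.

The enthalpy of activation is the heat content of the saddle point minus that of the starting point, with vibrational energy and the pressure-volume term included. On that footing the step has a barrier in enthalpy above the separated molecules at ωB97M-V/def2-TZVP//B3LYP-D3(BJ)/def2-SVP in the gas phase that comes to 16.4 kcal/mol.

Next comes a barrier in free energy (harmonic, 1 atm) above the separated molecules at ωB97M-V/def2-TZVP//B3LYP-D3(BJ)/def2-SVP in the gas phase that comes to 31.8 kcal/mol. The low-mode treatment brings a barrier in free energy (low modes after Grimme, 1 atm) above the separated molecules at ωB97M-V/def2-TZVP//B3LYP-D3(BJ)/def2-SVP in the gas phase that comes to 31.8 kcal/mol. A change of standard state brings a barrier in free energy (harmonic, 1 M) above the separated molecules at ωB97M-V/def2-TZVP//B3LYP-D3(BJ)/def2-SVP in the gas phase that comes to 29.9 kcal/mol. The low-mode treatment at that standard state brings a barrier in free energy (low modes after Grimme, 1 M) above the separated molecules at ωB97M-V/def2-TZVP//B3LYP-D3(BJ)/def2-SVP in the gas phase that comes to 29.9 kcal/mol.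

From where is the count taken? A second starting point gives a barrier in electronic energy above the complex of the two partners at ωB97M-V/def2-TZVP//B3LYP-D3(BJ)/def2-SVP in the gas phase that comes to 22.3 kcal/mol. The same zero in free energy gives a barrier in free energy (harmonic, 1 atm) above the complex of the two partners at ωB97M-V/def2-TZVP//B3LYP-D3(BJ)/def2-SVP in the gas phase that comes to 25.9 kcal/mol.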